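On the drawing, `c1cncc([C:7](=[O:6])[SiH3:3])c1>>c1cncc([C:7][O:6][SiH3:3])c1`, C7 is the carbonyl carbon, double-bonded to O6, and it carries two groups: a silyl group, Si3 with three hydrogens on it, and a pyridine ring. The ring is six-membered with one nitrogen, and one ring carbon stands between that nitrogen and the ring carbon bonded to C7. O6 bears nothing besides C7. In this step, silicon moves from one end of the carbon-oxygen bond to the other: Si3-C7 breaks, Si3-O6 forms, and C7-O6 drops to a single bond. What is new in the product is the silicon-oxygen link: O6 now bears Si3 and C7, and C7, a carbene carbon, bears O6 and the pyridine ring and nothing else.

We have computed 48 reactions of this reaction's class ourselves and counted them into a card (a summary in numbers, counted over reactions of one class); as drawn, each of them is a 1,2-shift of silicon from carbon to oxygen in an acylsilane; these reactions all start from an acylsilane with three hydrogens or three methyl groups on silicon, or an acetylsilane with two hydrogens and a carbon group on silicon. Measured from the minimum at the reactant end of the path, every barrier here is an electronic energy at ωB97M-V/def2-TZVP//B3LYP-D3(BJ)/def2-SVP in the gas phase. 29.3 kcal/mol is the card's median barrier, and 27.7 kcal/mol to 30.5 kcal/mol holds eight of ten of its barriers. The card's test on itself: each member is left out in turn and given the median of the others; the mean absolute error is 0.9 kcal/mol, and 85% of the estimates lie within two kcal/mol. The card's estimate for this reaction, made without it, comes to 29.3 kcal/mol. The calculation on this reaction itself puts the barrier at 28.4 kcal/mol. This barrier lies inside the span in which eight of ten of the card's barriers lie. The estimate missed by 0.9 kcal/mol, too high; that is about as large as the card's mean error of 0.9 kcal/mol. At the saddle point, for Si3-O6 eight of ten of the card's reactions have 1.81 Å to 1.89 Å, the card estimates 1.84 Å, and the calculation gives 1.83 Å; for Si3-C7 eight of ten of the card's reactions have 2.04 Å to 2.09 Å, the card estimates 2.06 Å, and the calculation gives 2.05 Å.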